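`[CH:6]#[N+:8][NH-:3].CN(C)[CH:5]=[CH2:2]`

Notes to self on this cycloaddition. Bonds to make: C6-C2 forms and N3-C5 forms. Nothing is broken outright as drawn. Inside the partners, C6-N8 drops to a double bond and C2-C5 drops to a single bond.

The whole reaction with labels is `[CH:6]#[N+:8][NH-:3].CN(C)[CH:5]=[CH2:2]>>CN(C)[C@@H:5]1[NH:3][N:8]=[CH:6][CH2:2]1`. The three-atom partner is `[CH:6]#[N+:8][NH-:3]`: C6 carries a hydrogen and is triply bonded to N8, N8 has the formal positive charge, and N3 has a hydrogen and the formal negative charge. The alkene partner is `CN(C)[CH:5]=[CH2:2]`: C2 is the methylene end, and C5 bears the dimethylamino group. The product `CN(C)[C@@H:5]1[NH:3][N:8]=[CH:6][CH2:2]1` is a ring of five atoms, going C5, N3, N8, C6, C2 and back to C5. The dimethylamino group stays on C5, which is now a stereocentre next to the ring nitrogen N3.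

So the carbon end of the three-atom partner meets the methylene carbon, and the nitrogen end meets the substituted carbon. At the saddle point the reacting atoms form a ring of five atoms.

Questions I want answered while walking the path. Where does the transition state lie in the stretch in which the bonds change? How high is the barrier? Do the two new bonds change together or one after the other? Does the path have one stage or several?

Conventions before any number: unless something else is named, an energy here is an electronic energy at B3LYP-D3(BJ)/def2-SVP in the gas phase, and a barrier is counted from the complex of the two partners. Also, bond orders are Wiberg bond orders in the IAO basis.

Start with the position of the saddle point: the transition state lies at 17% of the stretch of the path in which the bonds change. For the height of the climb, the calculation finds a 7.6 kcal/mol barrier in electronic energy above the complex of the two partners at B3LYP-D3(BJ)/def2-SVP in the gas phase. A single-point energy on the same geometry comes out as a 9.5 kcal/mol barrier in electronic energy above the complex of the two partners at ωB97M-V/def2-TZVP//B3LYP-D3(BJ)/def2-SVP in the gas phase.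

Now onto the product side of the saddle point. What to look at there is the two gaps across the forming ring, carbon to carbon on one side and nitrogen to carbon on the other, each with its bond order. In the computed path, at 25% of the stretch of the path in which the bonds change the electronic energy at B3LYP-D3(BJ)/def2-SVP in the gas phase is 6.8 kcal/mol above the complex of the two partners, with C6-C2 at 2.05 Å (bond order 0.44), N3-C5 at 2.90 Å (0.11).

Next thing to check is the nitrogen side of the ring. How long is the gap between N3 and the carbon with the dimethylamino group further on, and where does the energy stand relative to the complex? Further toward the product, at 75% of that stretch the energy is -19.9 kcal/mol, with C6-C2 at 1.54 Å (bond order 0.95), N3-C5 at 2.15 Å (0.51).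

On the number of stages, the path has a single stage.

That leaves the sequence question for the two new bonds, and here along the path C6-C2 changes before N3-C5.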